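Whoever looks at `Clc1cccc(/[N:8]=[CH:3]/[O:9][c:5]2ccccc2)c1>>Clc1cccc([N:8]([CH:3]=[O:9])[c:5]2ccccc2)c1` is struck at once by the phenyl ring that leaves O9 and arrives on N8. As drawn, from left to right, this step is a Chapman rearrangement. Before anything can be weighed, the drawing has to be read with care. In the reactant O9 is joined to C3 and to C5, while N8 is doubly bonded to C3 and carries the ring with the chlorine. In the product N8 is joined to C3, to C5 and to that same ring, and O9 sits on C3 as a carbonyl oxygen. So C5-N8 forms and C5-O9 breaks. C3-N8 drops to a single bond, and O9-C3 rises to a double bond. C3 keeps its hydrogen on both sides.

What can be reasoned out of this before any calculation? The forecaster reasoned that N8 would attack C5 through its lone pair as C5-O9 broke. It pictured C5 passing through a roughly tetrahedral arrangement, with the ring having to take up a negative charge. The forecaster reasoned that the migrating ring would stabilise that charge poorly for lack of a strongly withdrawing substituent. It judged that the cyclic arrangement and the lack of activation should both add to the barrier. The forecaster thought that a clearly exergonic change might pull the saddle point toward the reactant. Yet it reasoned that the cyclic geometry would force the two partial bonds to comparable lengths, and it expected a central transition state. The forecaster guessed a value for each partial bond, with C5-O9 slightly shorter than C5-N8.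

Each of those claims needs checking, one at a time. What does the path look like, and what marks its top? The path runs in one stage, through a saddle point with a single imaginary frequency of 607i cm-1.

Next come the distances. Start with the bond that must break: it begins with C5-O9 at 1.39 Å at the reactant end of the path. At the saddle point the calculation finds C5-O9 at 1.81 Å at the transition state. The forecast of 1.95 Å for C5-O9 came out 0.14 Å too long, which counts as a hit. The new bond has its target in C5-N8 at 1.43 Å at the product end of the path, and the optimised saddle point has C5-N8 at 1.92 Å at the transition state. The forecast of 2.00 Å for C5-N8 came out 0.08 Å too long, which counts as a hit.

A distance is one measure, and a sceptic wants a second one. For that a scale has to be fixed: by bond order is meant the Wiberg bond order in the IAO basis, by charge the IAO charge, at B3LYP-D3(BJ)/def2-SVP. What do the bonds look like on this scale? For the pair drawn as making and breaking, the saddle point shows a C5-N8 bond order of 0.46 at the transition state and a C5-O9 bond order of 0.50. The other pair, around C3, stands with an O9-C3 bond order of 1.37 and a C3-N8 bond order of 1.51. How far along does that place the two main bonds? C5-N8 stands at 45% of its change in bond order, and C5-O9 stands at 49% of its change in bond order. On average the two forming and breaking bonds stand at 47% of their change in bond order. On the position of the saddle point: the blind forecast that the transition state would be central holds: the saddle point is central. Set side by side, C5-O9 and C5-N8 are about equally far along at the transition state. The motion across the top is a separate question, and the imaginary mode answers it. C5-N8 makes up 36% of the stretching of the two forming and breaking bonds in the imaginary mode, and C5-O9 makes up 64% of the stretching of the two forming and breaking bonds in the imaginary mode.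

The energies remain, and their terms have to be fixed beforehand. Unless something else is named, an energy here is a free energy (low modes after Grimme, 1 atm) at ωB97M-V/def2-TZVP on geometries from B3LYP-D3(BJ)/def2-SVP in the gas phase, and a barrier is counted from the minimum at the reactant end of the path. Does the product end lie beneath the reactant end? The calculation has a reaction energy in free energy (low modes after Grimme, 1 atm) between the minima at the two ends of the path at ωB97M-V/def2-TZVP//B3LYP-D3(BJ)/def2-SVP in the gas phase that comes to -15.2 kcal/mol. How high does the saddle point stand, and how much does that answer shift with the method? With the saddle point and the minima on both sides kept as optimised at B3LYP-D3(BJ)/def2-SVP, the barrier in free energy (low modes after Grimme, 1 atm) above the minimum at the reactant end of the path in the gas phase comes to 43.2 kcal/mol at B3LYP-D3(BJ)/def2-SVP, 42.9 kcal/mol at B3LYP-D3(BJ)/6-31G(d), 43.4 kcal/mol at PBE0-D3(BJ)/def2-SVP, 45.1 kcal/mol at ωB97X-D/def2-TZVP and 45.0 kcal/mol at ωB97M-V/def2-TZVP. The blind forecast of 38.0 kcal/mol for the barrier in free energy (low modes after Grimme, 1 atm) above the minimum at the reactant end of the path at ωB97M-V/def2-TZVP//B3LYP-D3(BJ)/def2-SVP in the gas phase came out 7.0 kcal/mol too low.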